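The question is which bonds change in the step `F[C:10]1=[CH:9][C:3](=[O:2])[C:6](=[O:4])[O:8]1>>F[C:10]([CH:9]=[C:3]=[O:2])=[O:8].[C-:6]#[O+:4]` and how high its barrier is.

Two bonds have to break, O8-C6 and C6-C3, and no bond between atoms that were apart has to be made. Both of these bonds end at C6, the ring carbon that carries O4. With both gone, C6 and O4 stand free as one small molecule, carbon monoxide, `[C-]#[O+]`, and all the other atoms stay joined in the open chain `O=C=CC(=O)F`.

The reactant `[O:2]=[C:3]1[CH:9]=[C:10](F)[O:8][C:6]1=[O:4]` is a five-membered ring of O8, C10, C9, C3 and C6. Read round the ring, O8 is joined by single bonds to C6 and to C10. C10 carries the fluorine and a double bond to C9. C9 carries the one hydrogen and a single bond to C3. C3 carries O2 as a carbonyl group, and C6 carries O4 as another, so C3 and C6 are neighbouring carbonyl carbons, and C6, O4 and O8 make up an ester group inside the ring.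

Cutting the ring at the two bonds leaves three atoms short of a bond, and the drawn products show how each is repaid. O8 keeps C10 as its one neighbour, and O8-C10 rises to a double bond; with the fluorine on C10, this end is an acyl fluoride. C10 has to stay at four bonds, so C9-C10 drops to a single bond. C3 no longer has C6 as a neighbour, and C3-C9 rises to a double bond. C3 then has two double bonds, to C9 and to O2, and this end is a ketene. C6 is left with O4 alone, and C6-O4 rises to a triple bond, drawn with a formal negative charge on carbon and a formal positive charge on oxygen. One ring has become an open chain, and one molecule has become two.

How high is the barrier to this ring opening?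

Each number in a solvent rests on single points at the gas-phase geometries, in electronic energy at B3LYP-D3(BJ)/def2-SVP, and is set against the gas phase; the barrier is counted from the minimum at the reactant end of the path; up to 0.5 kcal/mol counts as about the same.

For the ring opening the calculation finds a barrier of 14.6 kcal/mol in the gas phase.

Acetonitrile raises the barrier by 1.9 kcal/mol in the conductor-like model and raises it by 2.4 kcal/mol in SMD.

Toluene raises the barrier by 1.0 kcal/mol in the conductor-like model and raises it by 1.4 kcal/mol in SMD.

Acetonitrile leaves the barrier 0.9 kcal/mol above where toluene leaves it, both in the conductor-like model.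

By charge is meant the IAO charge.

The labelled atoms are the ring atoms O8, C10, C9, C3 and C6 of `[O:2]=[C:3]1[CH:9]=[C:10](F)[O:8][C:6]1=[O:4]` and the carbonyl oxygens, O2 on C3 and O4 on C6; at them O8-C6 and C6-C3 break, O8-C10 and C3-C9 rise to double bonds, C6-O4 rises to a triple bond, C9-C10 drops to a single bond, and O2-C3 is a double bond as drawn on both sides.

The labelled atoms bear about as much charge, whatever its sign, at the transition state as at the reactant end of the path.

In every 100 steps computed alike whose labelled atoms bear about as much charge, signs aside, at the transition state, acetonitrile in the conductor-like model lowers the barrier in 48, raises it in 17 and leaves it about the same in 35: this step belongs to the 17 with the higher barrier; in SMD acetonitrile raises this step's barrier.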